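`COC(=O)C[C:8](=[O:7])[CH:3]=[C:4]=[O:10].[CH:9]#[CH:6]>>COC(=O)C[c:8]1[o:7][cH:9][cH:6][c:4](=[O:10])[cH:3]1`

`CC(=O)OC[C:8](=[O:7])[CH:3]=[C:4]=[O:10].[CH:9]#[CH:6]>>CC(=O)OC[c:8]1[o:7][cH:9][cH:6][c:4](=[O:10])[cH:3]1`

The pair shown is made of two reactions of a single class: each time, from left to right as drawn, a [4+2] cycloaddition of an alpha-oxoketene with an alkyne to a 4H-pyran-4-one.

The (methoxycarbonyl)methyl member and the acetoxymethyl member share the alkyne on the left-hand side, with its carbons C9 and C6, and the atoms O7, C8, C3, C4 and O10 of the alpha-oxoketene: O7 is doubly bonded to the ketone carbon C8, C8 is singly bonded to C3, and C3 is doubly bonded to C4, which carries the ketene oxygen O10. The right-hand side of each reaction is one molecule, built on a six-membered ring of one oxygen atom and five carbon atoms. That ring consists of O7, C8, C3, C4, C6 and C9, with O10 outside it on C4. Two bonds are new: O7-C9 and C4-C6. O7-C8 and C3-C4 drop to a single bond, C8-C3 rises to a double bond, and C9-C6, triple on the left-hand side, is double on the right-hand side. The one group that is changed stands on C8, an atom whose bonds change, on both sides of each reaction. In the (methoxycarbonyl)methyl member it is a methylene carbon carrying the carbonyl carbon of a methyl ester; in the acetoxymethyl member it is a methylene carbon carrying an oxygen atom bound to an acetyl group. On the right-hand side, C8 with this group is a ring atom next to O7 and C3.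

Neither the kind of energy nor the medium changes: each number is an electronic reaction energy in the gas phase; either member's reaction energy is a difference between the separate, relaxed molecules of the two sides: right-hand side less left-hand side; reaction energies are ranked with their signs, the more negative being the lower, and not ranked at 1.0 kcal/mol or less apart; structures are not part of the comparison: reactants and products are those optimised at B3LYP-D3(BJ)/def2-SVP for both levels.

The (methoxycarbonyl)methyl member's reaction energy at B3LYP/def2-SVP amounts to -58.3 kcal/mol, the acetoxymethyl member's to -57.5 kcal/mol; the two differ by 0.8 kcal/mol: too close to call.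

The (methoxycarbonyl)methyl member has a reaction energy of -62.7 kcal/mol at B3LYP-D3(BJ)/def2-SVP, the acetoxymethyl member one of -61.4 kcal/mol; the (methoxycarbonyl)methyl member's reaction energy is the lower of the two, by 1.3 kcal/mol.

The difference, the acetoxymethyl member's reaction energy less the (methoxycarbonyl)methyl member's, is itself a reaction energy: that of a formal exchange, the acetoxymethyl member's reaction run forwards and the (methoxycarbonyl)methyl member's run backwards.

The shifts from B3LYP/def2-SVP to B3LYP-D3(BJ)/def2-SVP are -4.4 kcal/mol (the (methoxycarbonyl)methyl member) and -3.9 kcal/mol (the acetoxymethyl member); the difference reads +0.8 kcal/mol at B3LYP/def2-SVP and +1.3 kcal/mol at B3LYP-D3(BJ)/def2-SVP and so changes by 0.5 kcal/mol.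

For 335 counted pairs from 231 reactions of the class, by size, reaction energies shift by 6.0 kcal/mol in the median and differences change by 0.3 kcal/mol; eight in ten differences change by no more than 0.9 kcal/mol; of 229 pairs with a lower member at B3LYP/def2-SVP, that member is still the lower at B3LYP-D3(BJ)/def2-SVP in 213, the other one in none, and the call is too close in 16; this pair was itself counted for the class.

Looking ahead to the next pair of this class, the difference at B3LYP-D3(BJ)/def2-SVP can be put equal to the one at B3LYP/def2-SVP, a rule that is off by 0.9 kcal/mol or less eight times out of ten; of the 229 ranked pairs the ranking survives in 213; one reaction energy alone shifts by 6.0 kcal/mol in the median, at least double the 0.3 kcal/mol of a difference; the counts compare one setting with the other and give no verdict on either level.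

This pair: a change of 0.5 kcal/mol in the difference, within the 0.9 kcal/mol that covers eight pairs in ten; and a ranking is possible at B3LYP-D3(BJ)/def2-SVP (the (methoxycarbonyl)methyl member lower) but not at B3LYP/def2-SVP.

How often such an estimate holds was counted on some computed cases of the class; for further cases it may hold less often.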